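`[H]/[N:2]=[C:6](/[C:9](N)=[N:1]/N)[NH:8]O`

N8-N1 has to be made and N8-C6 has to be broken, and the step that does so is `[H]/[N:2]=[C:6](/[C:9](N)=[N:1]/N)[NH:8]O>>N[N:1]([C:9](N)=[C:6]=[NH:2])[NH:8]O`. A nitrogen-nitrogen bond forms, a carbon-nitrogen bond breaks, a carbon-carbon single bond becomes a double bond and a carbon-nitrogen double bond becomes a single bond: this pattern the step shares with the other members of its class, steps that start from one molecule, all from a public data set, all recomputed alike. For the class it counts which bonds change and which of them share an atom, nothing else in the molecule; no member has more than 9 non-hydrogen atoms.

What stands at the reacting atoms in the reactant? It is an open chain built on C6 and C9, which share a single bond. C6 bears N8 and has a double bond to N2, and N2 carries one hydrogen. N8 carries one hydrogen and a hydroxyl group. C9 bears an amino group and has a double bond to N1, and N1 carries a second amino group.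

Which bonds change besides the two that are made and broken? C6-C9 rises to a double bond, and C9-N1 drops to a single bond.

What do the reacting atoms form at the saddle point? There, four of the five labelled atoms form a ring, and the other labelled atom lies outside it.

What is new in the product? N1 now has three single bonds, to its amino group, to C9 and to N8. C6 now has only two neighbours, with a double bond to each of C9 and N2.

On geometries from B3LYP-D3(BJ)/def2-SVP throughout: electronic energies in the gas phase, with barriers from the minimum at the reactant end of the path. From M06-2X/def2-TZVP to ωB97M-V/def2-TZVP this step's barrier goes from 88.8 kcal/mol to 87.9 kcal/mol: by -0.9 kcal/mol. Among the 67 steps of its class computed alike the median move is -1.4 kcal/mol; between -2.2 kcal/mol and -0.8 kcal/mol lie eight of ten: this step lies inside that span. The barrier at ωB97M-V/def2-TZVP of a next step computed alike is estimated by its barrier at M06-2X/def2-TZVP with the class's median added, give or take 0.8 kcal/mol: it held in eight of ten or more of these steps. If nothing is added, this step's barrier at M06-2X/def2-TZVP is 0.9 kcal/mol off the one at ωB97M-V/def2-TZVP; once the median is added the distance is 0.5 kcal/mol (the sum: 87.4 kcal/mol): within the allowance. This step belongs to the 67 steps counted.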